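`CC(C)(C)[N:4]=[N+:6]=[N-:8].C[C:9]#[C:1]Br>>CC(C)(C)[n:4]1[n:6][n:8][c:9](C)[c:1]1Br`

`Clc1ccc([N:4]=[N+:6]=[N-:8])cc1.C[C:9]#[C:1]Br>>C[c:9]1[n:8][n:6][n:4](-c2ccc(Cl)cc2)[c:1]1Br`

As drawn, from left to right, either reaction is a 1,3-dipolar cycloaddition of an azide to an alkyne.

One change separates the two drawings: the tert-butyl member has a tert-butyl group on N4, and the 4-chlorophenyl member has a 4-chlorophenyl group there. In the first, N4 is bonded to a carbon that carries three methyl groups. In the second, N4 is bonded to a carbon of a benzene ring, with chlorine on the ring carbon opposite. The rest is shared. Each azide is a chain of three nitrogens, N4, N6 and N8, drawn with the formal positive charge on N6 and the formal negative charge on N8. The partner in both reactions is a bromoalkyne: C1 carries bromine, C9 carries a methyl group, and a triple bond joins them. Two bonds form, N4-C1 and N8-C9, and none breaks. N4 gains one of the new bonds, so the varied group sits directly on a reacting atom. Each product is a triazole, a five-membered ring of N4, N6, N8, C9 and C1. Bromine stays on C1, next to N4, and the methyl group stays on C9, next to N8. N4 keeps the tert-butyl group in one product and the 4-chlorophenyl group in the other.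

At 1.0 kcal/mol or less a gap counts as too close to call; all barriers here come from one level, B3LYP-D3(BJ)/def2-SVP, in the gas phase; the zero of both barriers is the separated molecules; the geometries come from B3LYP-D3(BJ)/def2-SVP for both kinds of energy, the harmonic frequencies from the same level; for the free energies every molecule counts as an ideal gas at 1 atm and 298.15 K; two freely moving molecules have become one body at the saddle point, which trades translation and rotation for vibration, and the free energy counts this trade where the electronic energy does not.

In electronic energy the calculation gives 16.3 kcal/mol for the tert-butyl member and 15.3 kcal/mol for the 4-chlorophenyl member; at 1.0 kcal/mol apart the two are too close to call.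

In free energy the barrier is 28.5 kcal/mol for the tert-butyl member and 27.1 kcal/mol for the 4-chlorophenyl member: the 4-chlorophenyl member has the lower barrier, by 1.4 kcal/mol.

The barriers move by +12.2 kcal/mol for the tert-butyl member and by +11.8 kcal/mol for the 4-chlorophenyl member between electronic energy and free energy; the 4-chlorophenyl member's barrier less the tert-butyl member's makes a gap of -1.0 kcal/mol before the change and of -1.4 kcal/mol after, a move of 0.4 kcal/mol.

Over 420 counted pairs, made of 327 reactions of this class, barriers move by 12.5 kcal/mol in the median, gaps by 0.5 kcal/mol, each taken without its sign; in eight of ten pairs the gap moves by 1.0 kcal/mol at most; among the 226 pairs with a called gap in electronic energy the order is the same in free energy for 165, the other way round for 3 and too close to call for 58; this pair is one of those counted.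

If a further pair of this class is in question, carry the gap over from electronic energy to free energy unchanged and allow 1.0 kcal/mol, which covers eight cases of ten; a single barrier is another matter: its median move, 12.5 kcal/mol, is at least twice the gap's, 0.5 kcal/mol; these numbers are on the change of the kind of energy alone, not on how true the harmonic treatment is.

Here the gap moves by 0.4 kcal/mol, which is within the allowance of 1.0 kcal/mol; and an order that cannot be called in electronic energy is called in free energy: the lower barrier is the 4-chlorophenyl member's.

How often such an estimate holds was counted on some computed cases of the class; for further cases it may hold less often.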